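`C[Si:2](C)(C)[CH2:4][C:9](C1CC1)=[O:8]>>C[Si:2](C)(C)[O:8][C:9](C1CC1)=[CH2:4]`

`C[Si:2](C)(C)[CH2:4][C:9](c1ccncc1)=[O:8]>>C[Si:2](C)(C)[O:8][C:9](c1ccncc1)=[CH2:4]`

The pair shown is made of two reactions of a single class: from left to right as drawn, a 1,3-shift of a silyl group from carbon to oxygen each time.

Both reactions turn on the same atoms: the silicon Si2 with its three methyl groups, the carbon C4, the carbon C9 and the oxygen O8. On the left-hand side of each reaction stands a ketone with a silylmethyl arm: Si2 is bonded to C4, C4 to C9, and O8 sits on C9 as the carbonyl oxygen. On the right-hand side stands the silyl ether of an enol: Si2 is bonded to O8, and C4 is now a methylene end. For the cyclopropyl member and the 4-pyridyl member alike, the right-hand side has the Si2-O8 bond, which the left-hand side lacks, and the Si2-C4 bond is gone. C4-C9 rises to a double bond, and C9-O8 drops to a single bond. The changed group is the one on C9: in the cyclopropyl member a three-membered carbon ring, in the 4-pyridyl member a six-membered ring with one nitrogen, joined through the ring carbon across from that nitrogen. On each side of each reaction, this group sits directly on C9, an atom whose bonds change.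

The four numbers rest on the structures optimised at B3LYP-D3(BJ)/def2-SVP; neither the kind of energy nor the medium changes: each number is an electronic reaction energy in the gas phase; right-hand side less left-hand side, taken between the reactant and the product, each at its lowest located minimum: that is either member's reaction energy; which member has the lower, that is the more negative, reaction energy is said only for differences above 1.0 kcal/mol.

At B3LYP-D3(BJ)/def2-SVP the reaction energy of the cyclopropyl member is -5.8 kcal/mol and that of the 4-pyridyl member -7.8 kcal/mol, so that the 4-pyridyl member lies 2.0 kcal/mol lower.

The reaction energies at ωB97M-V/def2-TZVP are -7.4 kcal/mol (the cyclopropyl member) and -10.2 kcal/mol (the 4-pyridyl member), so that the 4-pyridyl member lies 2.8 kcal/mol lower.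

Subtracting the cyclopropyl member's reaction energy from the 4-pyridyl member's gives the energy of a formal exchange: the 4-pyridyl member's reaction forwards, the cyclopropyl member's backwards.

The shifts from B3LYP-D3(BJ)/def2-SVP to ωB97M-V/def2-TZVP are -1.6 kcal/mol (the cyclopropyl member) and -2.4 kcal/mol (the 4-pyridyl member); the difference reads -2.0 kcal/mol at B3LYP-D3(BJ)/def2-SVP and -2.8 kcal/mol at ωB97M-V/def2-TZVP and so changes by 0.8 kcal/mol.

In this class, where 196 pairs of 185 reactions are counted, one reaction energy shifts by 1.6 kcal/mol and a pair's difference by 0.6 kcal/mol (median sizes); in eight pairs out of ten the difference changes by 1.2 kcal/mol at most; a lower member can be named at B3LYP-D3(BJ)/def2-SVP in 145 pairs: at ωB97M-V/def2-TZVP the same member is lower in 129, the other in none, and the call is too close in 16; this pair was itself counted.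

For one more pair from the class, the difference at ωB97M-V/def2-TZVP can be put equal to the one at B3LYP-D3(BJ)/def2-SVP, a rule that is off by 1.2 kcal/mol or less eight times out of ten; in 129 of the 145 ranked pairs the lower member stays the same; the 0.6 kcal/mol of a difference compares with 1.6 kcal/mol for a reaction energy on its own: at least double; whether either level is right in itself, these counts do not say.

This pair: a change of 0.8 kcal/mol in the difference, within the 1.2 kcal/mol that covers eight pairs in ten; and the 4-pyridyl member keeps the lower reaction energy from B3LYP-D3(BJ)/def2-SVP to ωB97M-V/def2-TZVP.

How often such an estimate holds was counted on some computed cases of the class; for further cases it may hold less often.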